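You asked which bonds change when this aryl iodide meets copper, and the drawing of the step answers first: `N#C/N=C1/SCCN1C(=O)c1coc(-c2cc[c:1]([I:3])cc2)n1.[Cu:2]<-1([N:4]2CCCC2=O)<-[n]2c(-c3cccc[n]13)cccc2>>[Cu:2]<-1([I:3])([N:4]2CCCC2=O)(<-[n]2c(-c3cccc[n]13)cccc2)[c:1]1ccc(cc1)-c1occ(n1)C(=O)N1/C(SCC1)=N\C#N`. In the drawing Cu2-C1 and Cu2-I3 form while C1-I3 breaks. What happens here is an oxidative addition of an aryl halide to a neutral copper complex. C1 is a ring carbon of a benzene ring, and it carries I3 until the step takes the iodine onto the metal. The energies and geometries stem from OrbMol v2 (a neural network potential). Para to C1 sits an oxazole, whose carbonyl group joins the nitrogen of a thiazolidine ring, and that ring bears a cyano-substituted imine. These outer rings keep all their bonds through the step.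

What sits on the metal? At the start Cu2 bears bipyridine and a deprotonated pyrrolidinone. The bipyridine is a pair of pyridine rings joined by one bond, and both its ring nitrogens sit on Cu2. N4 is the ring nitrogen beside the carbonyl of the pyrrolidinone, and it ties that ring to Cu2. In the end drawing, Cu2 holds C1 and I3 alongside those nitrogens.

The drawing leaves some matters open. Do the partners begin apart or as a pair? The two molecules make up a single complex at the start. Does C1 or I3 touch Cu2 at that stage? At the start the aryl halide lies beside the complex and is not bound to Cu2, so the barrier holds its whole approach. Which spin state do the calculations take? All three points were computed with paired spins, as a singlet. Does the electronic energy hold zero-point motion? Zero-point energy is left out of the electronic energies.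

Now trace the shape, beginning with the bond that breaks. C1-I3 runs from 2.09 Å before the step to 2.44 Å at the saddle point and to 3.03 Å after the step. The new bonds on Cu2 come next. Cu2-C1 goes from 2.03 Å in the transition state to 1.90 Å after the step. Cu2-I3 is 2.52 Å in the transition state and 2.49 Å after the step. Then look at the angles and the bond to the pyrrolidinone nitrogen. The angle C1-Cu2-I3 is 64° at the saddle point and 86° after the step. Cu2-N4 is 1.97 Å at the saddle and 1.90 Å after the step. At the transition state the angle N4-Cu2-C1 is 92°, after the step 85°.

OrbMol v2 aims to copy ωB97M-V/def2-TZVPD, and a small network trained at that level on like steps corrected its electronic energies. With that in hand, turn to the energies. The measure is gas-phase electronic energy, from the starting minimum, unless said otherwise. The step asks for a barrier of 28.3 kcal/mol in electronic energy. One conformer and arrangement of the partners was followed, and a lower one may exist. The same crossing carries a barrier that comes to 27.1 kcal/mol in free energy (298 K, one atmosphere, low modes treated after Grimme). Thermal terms were taken from the uncorrected potential. The step ends 23.9 kcal/mol above its start in electronic energy. The end point faces 4.4 kcal/mol in electronic energy for the reverse step. The free energy of the step at 298 K comes to 21.4 kcal/mol. The remaining steps of the cycle were not computed. Copper holds one nitrogen of the chelating ligand only loosely at the end of this step.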